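`C[C:8](C)(C1OCCO1)[c:3]1[n:4][o:1][c:2](=O)[o:9]1`

C8 carries two methyl groups and a saturated five-membered ring with two oxygens, the ring carbon bonded to C8 sitting between those oxygens, and the fourth bond of C8 goes to C3 of the other ring in the reactant: `C[C:8](C)(C1OCCO1)[c:3]1[n:4][o:1][c:2](=O)[o:9]1>>C[C:8](C)(C1OCCO1)[N:4]=[C:3]=[O:9].O=[C:2]=[O:1]`. The step drawn here, read from left to right, is a loss of carbon dioxide from a dioxazolone to an isocyanate (the Lossen type). The left side is a single molecule, `C[C:8](C)([c:3]1[n:4][o:1][c:2](=O)[o:9]1)C1OCCO1`. Its reacting ring runs C3, N4, O1, C2, O9 and back to C3. C2 also bears a carbonyl oxygen outside that ring, and C3 is the ring atom that holds C8. The right side is two molecules. One is the isocyanate `C[C:8](C)([N:4]=[C:3]=[O:9])C1OCCO1`, with C3 as the central carbon between N4 and O9, and N4 bonded to C8. The other is carbon dioxide, `O=[C:2]=[O:1]`, made up of C2, its carbonyl oxygen and O1. The new bond on the product side is C8-N4: C8 passes from C3 to N4. Three bonds are gone: C8-C3, N4-O1 and C2-O9. Losing the last two opens the reacting ring. C3-O9 rises to a double bond, and O1-C2 rises to a double bond as well. Each reaction energy is taken between the separate, relaxed molecules of the two sides; the energies are electronic, in the gas phase; both levels are run on one set of geometries, from B3LYP-D3(BJ)/def2-SVP. The reaction energy of this step is -41.8 kcal/mol at M06-2X/def2-TZVP, -40.4 kcal/mol at ωB97M-V/def2-TZVP: a shift of +1.4 kcal/mol. For this class (256 counted steps), the median shift is +1.6 kcal/mol and eight of ten fall between +1.4 kcal/mol and +1.9 kcal/mol; this step, one of those counted, lies at the lower end of that span. Given a further step of the class, the class's rule gives that step's reaction energy at ωB97M-V/def2-TZVP as the one at M06-2X/def2-TZVP plus 1.6 kcal/mol; 0.3 kcal/mol is the margin, as far as that span reaches from the median; such a margin covers the move from one level to the other and says nothing of the error left at the second. This step by the rule: -41.8 kcal/mol plus 1.6 kcal/mol comes to -40.2 kcal/mol, where ωB97M-V/def2-TZVP gives -40.4 kcal/mol, a gap of 0.2 kcal/mol, inside the margin.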